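What barrier and what reaction energy do the available levels of theory give for the step `CO[c:4]1[cH:9][cH:8]o[cH:3]1.CCC/[CH:6]=[N:1]/C>>CCC[C@H:6]1[C@H:8]2O[C@H:3]([C:4](OC)=[CH:9]2)[N:1]1C`?

Two bonds have to form, C8-C6 and C3-N1. C3 and C8 are the two ring carbons bonded to the ring oxygen, and they are the ends of the diene unit, while C6 and N1 are the two ends of the carbon-nitrogen double bond. Within the ring, C4-C3 drops to a single bond and C8-C9 drops to a single bond, while C9-C4 rises to a double bond. C6-N1 drops to a single bond. The methoxy group stays on C4, so the new double bond carries it. The propyl group stays on C6 and the methyl group on N1, and the ring oxygen ends up as a bridge between C3 and C8.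

The step drawn here, read from left to right, is a hetero-Diels-Alder reaction of a diene with a heterodienophile.

The saddle point of this step is exo, and its reacting atoms form a ring of six atoms. This saddle point and the minima on both sides were optimised at B3LYP-D3(BJ)/def2-SVP in the gas phase, and every other level is a single point on those structures. How high is the barrier at the level of the optimisation, and what do the single points give for the same two quantities? How large is each shift?

For the energies, unless something else is named, barriers are counted from the separated molecules and given in electronic energy, in the gas phase, at B3LYP-D3(BJ)/def2-SVP. The starting value is a barrier of 23.9 kcal/mol at B3LYP-D3(BJ)/def2-SVP in the gas phase, in electronic energy, above the separated molecules. The step as a whole comes with a -3.9 kcal/mol reaction energy at B3LYP-D3(BJ)/def2-SVP in the gas phase, in electronic energy, between the separate, relaxed molecules of the two sides.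

Three single points remain, taken one functional after the other, with the two basis sets of the last functional side by side. The opening single point yields a barrier of 23.5 kcal/mol at M06-2X/6-31G(d)//B3LYP-D3(BJ)/def2-SVP in the gas phase, in electronic energy, above the separated molecules. For the whole step it yields a -9.4 kcal/mol reaction energy at M06-2X/6-31G(d)//B3LYP-D3(BJ)/def2-SVP in the gas phase, in electronic energy, between the separate, relaxed molecules of the two sides. In electronic energy in the gas phase, the change from B3LYP-D3(BJ)/def2-SVP to M06-2X/6-31G(d)//B3LYP-D3(BJ)/def2-SVP moves the barrier, counted from the separated molecules, by 0.4 kcal/mol: the two values count as about the same.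

What does the remaining functional give in its opening basis set? The saddle point stands at a barrier of 27.4 kcal/mol at ωB97X-D/6-311+G(d,p)//B3LYP-D3(BJ)/def2-SVP in the gas phase, in electronic energy, above the separated molecules. The whole step comes with a -7.6 kcal/mol reaction energy at ωB97X-D/6-311+G(d,p)//B3LYP-D3(BJ)/def2-SVP in the gas phase, in electronic energy, between the separate, relaxed molecules of the two sides. In electronic energy in the gas phase, the change from B3LYP-D3(BJ)/def2-SVP to ωB97X-D/6-311+G(d,p)//B3LYP-D3(BJ)/def2-SVP raises the barrier, counted from the separated molecules, by 3.5 kcal/mol.

And with its other basis set? Here the saddle point stands at a barrier of 29.3 kcal/mol at ωB97X-D/def2-TZVP//B3LYP-D3(BJ)/def2-SVP in the gas phase, in electronic energy, above the separated molecules. The whole step comes with a -5.2 kcal/mol reaction energy at ωB97X-D/def2-TZVP//B3LYP-D3(BJ)/def2-SVP in the gas phase, in electronic energy, between the separate, relaxed molecules of the two sides. In electronic energy in the gas phase, the change from B3LYP-D3(BJ)/def2-SVP to ωB97X-D/def2-TZVP//B3LYP-D3(BJ)/def2-SVP raises the barrier, counted from the separated molecules, by 5.4 kcal/mol.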